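Here is our reaction for today: `COC[C@H:4]1[CH:8]=[CH:5][CH2:3][N:6]=[N:1]1>>COC/[CH:4]=[CH:8]/[CH:5]=[CH2:3].[N:6]#[N:1]`. Begin with the bonds to be made and broken, read off the labels: C4-N1 breaks, C3-N6 breaks, and no pair of atoms that starts unbonded ends up bonded. The step drawn here, read from left to right, is a retro-Diels-Alder loss of dinitrogen from a 3,6-dihydropyridazine to a diene.

What do you have on the left? The reactant is a six-membered ring of four carbons and two nitrogens. Walk round it with me: C4, C8, C5, C3, N6, N1, and back to C4. The two nitrogens are neighbours, joined by the double bond N6-N1. The carbon-carbon double bond of the ring is C8-C5. C4 and C3 are the links between these two double bonds: C4 joins N1 to C8, and C3 joins N6 to C5.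

And on the right? You have two molecules. One is dinitrogen, built from N6 and N1. The other is an open chain that runs C4, C8, C5, C3, the diene, with its two double bonds joined by a single bond.

What becomes of the bonds that stay? C4-C8 rises to a double bond. C5-C3 rises to a double bond. C8-C5 drops to a single bond. N6-N1 rises to a triple bond. Count them up and you have six bonds that change in the same step: two break, and four change their order.

Now, what does this step carry at its reacting atoms? C4 bears one hydrogen and a methoxymethyl group: a methylene bonded to C4, then an oxygen, then a methyl group. The oxygen therefore stands two bonds away from C4. C4 is also drawn as a stereocentre in the reactant, and in the diene it is a carbon of a double bond, with one hydrogen and the same side group. C3 is a ring methylene with two hydrogens and no other group, and it ends as the methylene end of the diene. C8 and C5 bear one hydrogen each. N6 and N1 bear no hydrogen and no group. Of the two carbons that lose a nitrogen, then, C4 bears the side group and C3 bears none.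

How far a bond has come means the share that it has made of its change in Wiberg bond order between the path's two ends; energies are electronic, at B3LYP-D3(BJ)/def2-SVP, in the gas phase, counted from the minimum at the reactant end of the path. The step has a barrier of 8.4 kcal/mol and a reaction energy of -30.9 kcal/mol. The saddle point in numbers: C4-N1 1.85 Å (bond order 0.57) and C3-N6 1.80 Å (bond order 0.61). 37%: so far, on the mean, the two breaking bonds have come at the saddle point; over 274 steps of the class, computed alike, the median is 38%, and the middle eight tenths run from 35% to 41%: this step lies inside that span. These steps split at their median reaction energy, -31.5 kcal/mol: the more downhill half has its saddle points at a median of 38%, the other half at 39%: within a point of each other: in this class the two halves do not part; this step is of the less downhill half. Three classes computed alike, in the order of their median reaction energies, each with that median and with the median of how far the bonds have come at its saddle points: this step's own class, 274 steps: -31.5 kcal/mol, 38%; 415 steps of the kind a 1,3-dipolar cycloaddition of a nitrone to an alkene: -20.9 kcal/mol, 39%; 46 steps of the kind a 1,3-shift of a silyl group from nitrogen to oxygen: +9.2 kcal/mol, 51%. Within 3 points of the median of this step's class: there lie eight of ten or more of its steps, and so much a next step of the class has to allow for.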